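Start with what sits where in `C[C:2](=O)[C@:4]1(C)[CH:7]=[CH:1][C:5](CC#N)=[CH:3]1`. The molecule is built on a five-membered carbon ring with two double bonds. C4 is the only ring carbon with four carbon neighbours. It carries the acetyl group, joined through the carbonyl carbon C2, and a methyl group. Its two ring neighbours are C3 and C7, and each of these has one hydrogen and sits in a double bond. C3 is double bonded to C5, which carries the cyanomethyl group. C7 is double bonded to C1, a ring carbon with one hydrogen, and C1 is joined to C5, which closes the ring. The acetyl group has a ring carbon on either side of C4 to move to. C3 stands right beside the carbon with the cyanomethyl group, while C7 has C1 between it and that carbon.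

The first path is the shift towards the group, drawn as `C[C:2](=O)[C@:4]1(C)[CH:7]=[CH:1][C:5](CC#N)=[CH:3]1>>C[C:2](=O)[C@@H:3]1[C:4](C)=[CH:7][CH:1]=[C:5]1CC#N`. Here C2-C3 forms and C2-C4 breaks. C4-C7 and C5-C1 each rise to a double bond, while C3-C5 and C1-C7 each drop to a single bond. The product is `C[C:2](=O)[C@@H:3]1[C:4](C)=[CH:7][CH:1]=[C:5]1CC#N`, with the acetyl group and a hydrogen on C3, the methyl group on C4 and the cyanomethyl group on C5.

The rival path is the shift to the remote carbon, drawn as `C[C:2](=O)[C@:4]1(C)[CH:7]=[CH:1][C:5](CC#N)=[CH:3]1>>C[C:2](=O)[C@H:7]1[C:4](C)=[CH:3][C:5](CC#N)=[CH:1]1`. Here C2-C7 forms and C2-C4 breaks. C4-C3 and C1-C5 each rise to a double bond, while C7-C1 and C5-C3 each drop to a single bond. The product is `C[C:2](=O)[C@@H:7]1[CH:1]=[C:5](CC#N)[CH:3]=[C:4]1C`, with the acetyl group and a hydrogen on C7, and the methyl and cyanomethyl groups still on C4 and C5. In each path one bond forms and one breaks.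

The forecaster reasoned that both paths would be the same kind of shift and that the methyl group on C4 would make no difference between them. The forecaster thought that the cyanomethyl group on C5 would be what told them apart. The forecaster reasoned that on the way to C3 the methylene of that group would stand right beside the forming bond and get in the way of the acetyl group. The forecaster argued that the inductive pull of the cyano group would be wasted on that path. The group should stand one atom further off on the way to C7 and should leave the acetyl group room. The forecaster reasoned that C5 would then be the central atom of the ring fragment and that the pull of the cyano group would steady the charge gathering there. The forecaster expected that the shift to the remote carbon would have the lower barrier.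

The level is ωB97M-V/def2-TZVP//B3LYP-D3(BJ)/def2-SVP in the gas phase and the energies are given in electronic energy, unless something else is named; a barrier is counted from the reactant at its lowest located minimum. The blind forecast that the shift to the remote carbon path would have the lower barrier does not hold: the barrier in electronic energy above the reactant at its lowest located minimum at ωB97M-V/def2-TZVP//B3LYP-D3(BJ)/def2-SVP in the gas phase on the shift towards the group path, 21.7 kcal/mol, and that on the shift to the remote carbon path, 21.8 kcal/mol, are about the same.

In the calculation, the barrier in electronic energy above the reactant at its lowest located minimum at ωB97M-V/def2-TZVP//B3LYP-D3(BJ)/def2-SVP in the gas phase of the shift to the remote carbon path and that of the shift towards the group path lie 0.1 kcal/mol apart, which counts as about the same. The shift towards the group path and the shift to the remote carbon path lie too close to name a winner.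

What do the two transition states look like? By bond order is meant the Wiberg bond order in the IAO basis, by charge the IAO charge, at B3LYP-D3(BJ)/def2-SVP. In the optimised structures, the transition state is central in both paths. Bond by bond and atom by atom, the two paths are about the same in the mean share of their change in bond order that the two forming and breaking bonds have made, the charge on C2, the charge on C4 and the synchronicity, all at the transition state.

The one atom that differs between the paths is the carbon that takes up C2: C3 on one path and C7 on the other. The computed charges are -0.16 e on C3 at the transition state of the shift towards the group path and -0.15 e on C7 at the transition state of the shift to the remote carbon path.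

The two products are isomers, with the same ring and the same groups placed differently. Turning to their energies, the reaction energy in electronic energy between the separate, relaxed molecules of the two sides at ωB97M-V/def2-TZVP//B3LYP-D3(BJ)/def2-SVP in the gas phase on the shift towards the group path, -2.6 kcal/mol, and that on the shift to the remote carbon path, -2.6 kcal/mol, are about the same.

One last check on the two barriers: the barrier in electronic energy above the reactant at its lowest located minimum at B3LYP-D3(BJ)/def2-SVP in the gas phase on the shift towards the group path, 18.2 kcal/mol, and that on the shift to the remote carbon path, 18.8 kcal/mol, are about the same.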